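`C[C:4]#[N+:1][CH2-:5].C[C:2](C(F)(F)F)=[CH2:3]>>C[C:4]1=[N:1][CH2:5][C@@:2](C)(C(F)(F)F)[CH2:3]1`

`C[C:4]#[N+:1][CH2-:5].CC(=O)[C:2](C)=[CH2:3]>>CC(=O)[C@:2]1(C)[CH2:5][N:1]=[C:4](C)[CH2:3]1`

One class holds both reactions shown: taken from left to right as drawn, either one is a 1,3-dipolar cycloaddition of a nitrile ylide to an alkene.

The trifluoromethyl member and the acetyl member have the same nitrile ylide on the left-hand side: C4 carries a methyl group and is triply bonded to N1, and N1 is bonded to the methylene end C5, with the positive formal charge on N1 and the negative one on C5. Beside it stands an alkene in which the methylene end C3 is doubly bonded to C2, and C2 bears a methyl group and one further group. The right-hand side of each reaction is a single neutral molecule, a five-membered ring of the atoms C4, N1, C5, C2 and C3. Two bonds are new there: C4-C3 forms, and C5-C2 forms. C3-C2 drops to a single bond. The triple bond of the ylide appears in the ring as a carbon-nitrogen double bond, and the two formal charges are gone. No bond is lost outright. The changed group is the further group on C2: a trifluoromethyl group in the trifluoromethyl member, an acetyl group, bonded through its carbonyl carbon, in the acetyl member. On the left-hand side this group sits directly on C2, an alkene carbon. On the right-hand side it sits on C2 as a ring carbon bonded to C3 and C5; the fluorine atoms and the carbonyl oxygen are each two bonds from C2, outside the ring.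

Two reaction energies within 1.0 kcal/mol of each other are too close to call; otherwise the more negative one is named as the lower; either member's reaction energy is a difference between the separate, relaxed molecules of the two sides: right-hand side less left-hand side; the structures of reactants and products were optimised once, in the gas phase, and both media use them; neither the kind of energy nor the level changes: each number is an electronic reaction energy at B3LYP-D3(BJ)/def2-SVP. The trifluoromethyl member's reaction energy in the gas phase amounts to -74.1 kcal/mol, the acetyl member's to -68.7 kcal/mol; the difference comes to 5.4 kcal/mol, and the lower value belongs to the trifluoromethyl member. In a conductor-like polarizable continuum model of toluene the trifluoromethyl member shows a reaction energy of -74.1 kcal/mol, the acetyl member one of -68.7 kcal/mol: a difference of 5.4 kcal/mol, and the trifluoromethyl member lies lower. On paper, the acetyl member's reaction forwards and the trifluoromethyl member's backwards add up to an exchange, whose energy is the acetyl member's reaction energy less the trifluoromethyl member's. The shifts from the gas phase to the conductor-like model of toluene are 0.0 kcal/mol (the trifluoromethyl member) and 0.0 kcal/mol (the acetyl member); the difference is +5.4 kcal/mol both times: unchanged to the tenth. For 149 pairs from 176 reactions of the class, a pair's difference changes by a median of 0.2 kcal/mol, against 0.3 kcal/mol for a reaction energy alone, both as sizes; in eight pairs out of ten the change is 0.3 kcal/mol or less; a lower member can be named in the gas phase in 115 pairs: in the conductor-like model of toluene the same member is lower in 113, the other in none, and the call is too close in 2; this pair was itself counted. Given a further pair from this class, the difference in the conductor-like model of toluene can be put equal to the one in the gas phase, a rule that is off by 0.3 kcal/mol or less eight times out of ten; in 113 of the 115 ranked pairs the lower member stays the same; the 0.2 kcal/mol of a difference compares with 0.3 kcal/mol for a reaction energy on its own: larger, though not double; the accuracy of the continuum model is not what these counts test. The rule holds exactly here: the difference is the same to the tenth at both settings; and the trifluoromethyl member keeps the lower reaction energy from the gas phase to the conductor-like model of toluene.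

How often such an estimate holds was counted on some computed cases of the class; for further cases it may hold less often.

B3LYP-D3(BJ)/def2-SVP puts the gas-phase reaction energies too high: on the same geometries ωB97M-V/def2-TZVP gives -80.8 kcal/mol for the trifluoromethyl member and -76.1 kcal/mol for the acetyl member.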